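What can be read off the drawings before any energy is asked for? The three-atom partner `[CH:5]#[N+:1][CH2-:3]` has N1 in the middle, carrying a formal positive charge, with the methine carbon C5 on one side and the methylene carbon C3, formally negative, on the other. The alkene `COC(=O)[C:4](CO)=[CH2:2]` has an unsubstituted methylene end, C2, while C4 bears both the methyl ester group and the hydroxymethyl group. C5-C2 forms and C3-C4 forms in the same step. The product `COC(=O)[C@:4]1(CO)[CH2:2][CH:5]=[N:1][CH2:3]1` is a five-membered ring in which C4 has four carbon neighbours.

How high would one place the saddle point from this alone? The forecaster reasoned that the dipole is a high-energy nucleophilic species with a small gap to the alkene, so the barrier should be low. It expected the ester to keep the alkene electrophilic. The forecaster thought that making a quaternary centre at C4 should push the value up somewhat. For the reaction energy, the forecaster argued that two new sigma bonds replacing weak pi bonding should release a great deal, and it expected the quaternary centre and the ring to take a small part back.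

A barrier is a number only once its convention is fixed: barriers are counted from the separated molecules; unless something else is named they are given in electronic energy, in the gas phase, at ωB97M-V/def2-TZVP//B3LYP-D3(BJ)/def2-SVP. With that settled, the saddle point, with the ester carbonyl group s-trans to the reacting double bond, shows a -0.4 kcal/mol barrier in electronic energy above the separated molecules at ωB97M-V/def2-TZVP//B3LYP-D3(BJ)/def2-SVP in the gas phase. On the height of the saddle point, the blind forecast of 7.0 kcal/mol for the barrier in electronic energy above the separated molecules at ωB97M-V/def2-TZVP//B3LYP-D3(BJ)/def2-SVP in the gas phase was 7.4 kcal/mol too high. The two sides of the reaction are separated by a -77.8 kcal/mol reaction energy in electronic energy between the separate, relaxed molecules of the two sides at ωB97M-V/def2-TZVP//B3LYP-D3(BJ)/def2-SVP in the gas phase. The blind forecast of -57.0 kcal/mol for the reaction energy in electronic energy between the separate, relaxed molecules of the two sides at ωB97M-V/def2-TZVP//B3LYP-D3(BJ)/def2-SVP in the gas phase was 20.8 kcal/mol too high.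

What does the same saddle point give in other kinds of energy? With vibrations at rest included, the result is a 1.1 kcal/mol barrier in electronic energy with zero-point energy above the separated molecules at ωB97M-V/def2-TZVP//B3LYP-D3(BJ)/def2-SVP in the gas phase. The thermal step comes next: going from electronic energy to enthalpy at B3LYP-D3(BJ)/def2-SVP in the gas phase moves the barrier, counted from the separated molecules, by 0.8 kcal/mol, which counts as about the same. Then the question of free energy, where the calculation has a 13.3 kcal/mol barrier in free energy (harmonic, 1 atm) above the separated molecules at ωB97M-V/def2-TZVP//B3LYP-D3(BJ)/def2-SVP in the gas phase.

How are the softest vibrations to be handled? In the treatment after Grimme, each vibration's entropy lies between that of a harmonic oscillator and that of a free rotor, moving toward the rotor as the vibration gets softer, while zero-point energy and enthalpy stay harmonic. Applied to this step, it yields a 13.4 kcal/mol barrier in free energy (low modes after Grimme, 1 atm) above the separated molecules at ωB97M-V/def2-TZVP//B3LYP-D3(BJ)/def2-SVP in the gas phase. Changing the standard state as well leaves an 11.5 kcal/mol barrier in free energy (low modes after Grimme, 1 M) above the separated molecules at ωB97M-V/def2-TZVP//B3LYP-D3(BJ)/def2-SVP in the gas phase.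

What remains to be known is how the number depends on the method applied to fixed geometries: on the geometries optimised at B3LYP-D3(BJ)/def2-SVP, the saddle point's and those of the minima on both sides, the barrier in electronic energy above the separated molecules in the gas phase comes to -5.6 kcal/mol at B3LYP-D3(BJ)/def2-SVP, -0.6 kcal/mol at M06-2X/def2-TZVP, -3.5 kcal/mol at PBE0-D3(BJ)/def2-TZVP, -2.8 kcal/mol at ωB97X-D/def2-SVP and -0.4 kcal/mol at ωB97M-V/def2-TZVP.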